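One group changes. The alkene `[CH2:2]=[C:3](C)c1ncco1` carries an oxazol-2-yl group on C3, and the alkene `C=C(C)C1CC1` carries a cyclopropyl group on that same atom. The partner in both reactions is `CC(C)/[CH:9]=[S+:8]/[O-:6]`.

Now I place the change. In that partner, C9 bears an isopropyl group and is doubly bonded to S8, which carries a formal plus charge, while O6 carries a formal minus charge. Two bonds form: C9-C3 and O6-C2. C9-S8 drops to a single bond, and C3-C2 drops to a single bond. A five-membered ring closes, built from C9, S8, O6, C2 and C3. So the varied group sits directly on an atom that gains a bond, and C2 is its neighbour.

That leaves me three questions. How high is each barrier? How far has C9-C3, the bond on the changed atom, come at each transition state? And what of O6-C2, one atom further on?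

I take the energy question now. What follows is electronic energy at ωB97M-V/def2-TZVP on geometries from B3LYP-D3(BJ)/def2-SVP in the gas phase wherever nothing else is named, with each barrier counted from the separated molecules. The calculation finds that from the cyclopropyl member to the oxazol-2-yl member the barrier in electronic energy above the separated molecules at ωB97M-V/def2-TZVP//B3LYP-D3(BJ)/def2-SVP in the gas phase goes down by 3.9 kcal/mol, from 23.5 kcal/mol to 19.6 kcal/mol.

Next I look inside the two transition states. Each has its reacting atoms in a ring of five atoms, endo. Endo and exo go by the alkene's methyl group here, and not by the group that is varied. The bond orders are of Wiberg's kind, in the IAO basis, at B3LYP-D3(BJ)/def2-SVP.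

I begin at the changed atom. How far has C9-C3 come? In the calculation, the share of its change in bond order that C9-C3 has made at the transition state of the cyclopropyl member, 38%, is larger than that at the transition state of the oxazol-2-yl member, 32%.

Then the neighbouring end of the alkene. How far has O6-C2 come? Computed, the share of its change in bond order that O6-C2 has made at the transition state of the cyclopropyl member, 38%, is smaller than that at the transition state of the oxazol-2-yl member, 46%.

I stay with the cyclopropyl member for a moment and compare its two bonds. O6-C2 and C9-C3 are about equally far along at the transition state of the cyclopropyl member.

Now I treat the two new bonds as a pair. What is their mean progress? The mean share of their change in bond order that the two forming bonds have made at the transition state of the cyclopropyl member, 38%, and that at the transition state of the oxazol-2-yl member, 39%, are about the same.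

How evenly do they change? The synchronicity at the transition state of the cyclopropyl member, 1.00, is larger than that at the transition state of the oxazol-2-yl member, 0.82.

Where on the path do these saddle points stand? The transition state is early in both members.

That settles the transition states, and I move on to the products, `CC(C)[C@H]1SOC[C@]1(C)c1ncco1` and `CC(C)[C@@H]1SOC[C@@]1(C)C1CC1`. How much energy separates each from its starting molecules? The reaction energy in electronic energy between the separate, relaxed molecules of the two sides at ωB97M-V/def2-TZVP//B3LYP-D3(BJ)/def2-SVP in the gas phase for the cyclopropyl member, -32.1 kcal/mol, and that for the oxazol-2-yl member, -31.6 kcal/mol, are about the same.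

I return to the barrier for one last comparison. The barrier in electronic energy above the separated molecules at B3LYP-D3(BJ)/def2-SVP in the gas phase for the oxazol-2-yl member, 7.4 kcal/mol, is lower than that for the cyclopropyl member, 11.8 kcal/mol.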